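Two small molecules meet in this case, `C[C:9](C)=[CH2:8]` and `C[C:2](C)=[NH:6]`. In the first, C9 bears two methyl groups and C8 is a methylene end with two hydrogens. In the second, C2 bears two methyl groups and N6 bears one hydrogen. Each reactant has one double bond whose two atoms differ: two methyl groups stand on one of them and none on the other.

There are two ways of joining these molecules, and both give a four-membered ring. Channel 1 is drawn as `C[C:9](C)=[CH2:8].C[C:2](C)=[NH:6]>>C[C:2]1(C)[NH:6][C:9](C)(C)[CH2:8]1`, with the product `C[C:2]1(C)[CH2:8][C:9](C)(C)[NH:6]1`. In this channel C2-C8 forms and N6-C9 forms. In its product C2 and C9 are both bonded to N6, and C8 bridges them on the other side of the ring. Channel 2 is drawn as `C[C:2](C)=[NH:6].C[C:9](C)=[CH2:8]>>C[C:2]1(C)[NH:6][CH2:8][C:9]1(C)C`, with the product `C[C:9]1(C)[CH2:8][NH:6][C:2]1(C)C`. Here C2-C9 forms and C8-N6 forms. In this product C2 and C9 are bonded directly to each other, and N6 is bonded to C8. In both channels C9-C8 drops to a single bond and C2-N6 drops to a single bond. The fork lies in which atom of one double bond meets which atom of the other.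

The forecaster reasoned that C8 would be the nucleophilic end of its double bond. It reasoned that positive character would build at C9, where the two methyl groups should stabilise it. The forecaster judged that C2 would be the electrophilic end of the carbon-nitrogen double bond and that N6 would be the donor end. Channel 1 would match these roles, with C8 reaching toward C2 and N6 closing onto C9. The forecaster thought that charge separation would be stabilised on both fragments in that saddle point. Channel 2 would ask one fully substituted carbon to bond to another in a four-membered ring, and four methyl groups would stand close together there. It would also place positive character on the primary carbon C8 and push the nitrogen onto the less electrophilic carbon. The forecaster expected that channel 1 would have the lower barrier, and that the electronic and spatial penalties on channel 2 would open a gap of definite size.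

Energies are given in electronic energy at B3LYP-D3/TZVP in the gas phase, unless something else is named, and a barrier is counted from the separate reactants, each as the data set optimised it on its own. The energies are the RGD1 data set's own, at B3LYP-D3/TZVP; the set assigned each saddle point to its reaction with a trained classifier and reports no path followed from any of them at a DFT level; bond orders and charges are ours, at B3LYP-D3(BJ)/def2-SVP on the data set's geometries.

On the two barriers: the blind forecast that channel 1 would have the lower barrier holds: the barrier in electronic energy at B3LYP-D3/TZVP in the gas phase (above the separate reactants, each as the data set optimised it on its own) on channel 1, 63.0 kcal/mol, is lower than that on channel 2, 74.0 kcal/mol. The blind forecast of 10.0 kcal/mol for the gap by which channel 1 would lie below the other, both barriers taken in electronic energy at B3LYP-D3/TZVP in the gas phase (above the separate reactants, each as the data set optimised it on its own), came out 1.0 kcal/mol too small, which counts as a hit.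

In the calculation, channel 1 has the lower barrier of the two channels told here, and the barrier in electronic energy at B3LYP-D3/TZVP in the gas phase (above the separate reactants, each as the data set optimised it on its own) of channel 2 lies 11.0 kcal/mol above that of channel 1. The ring products come next: the reaction energy in electronic energy at B3LYP-D3/TZVP in the gas phase (between the molecules of the two sides, each as the data set optimised it on its own) on channel 1, -5.3 kcal/mol, is lower than that on channel 2, -1.0 kcal/mol.

The two saddle points can now be set side by side. At each of them the reacting atoms form a ring of four atoms. Bond orders are Wiberg bond orders in the IAO basis and charges are IAO charges, at B3LYP-D3(BJ)/def2-SVP on the data set's geometries. On how far each new bond has come, C2-C8 has made 40% of its change in bond order at the transition state of channel 1, and N6-C9 has made 31% of its change in bond order. Across the fork, C2-C9 has made 31% of its change in bond order at the transition state of channel 2, and C8-N6 has made 40% of its change in bond order. The transition state is early in both channels.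

At C2 the two saddle points can be read against each other: the charge on C2 at the transition state of channel 1, 0.31 e, and that at the transition state of channel 2, 0.32 e, are about the same. The atoms C8 and C9 carry -0.48 e on C8 at the transition state of channel 1 and 0.27 e on C9. In channel 2 they carry -0.17 e on C9 at the transition state of channel 2 and -0.06 e on C8. At the nitrogen, the charge on N6 at the transition state of channel 2, -0.59 e, is more positive than that at the transition state of channel 1, -0.66 e.

Does the charge on N6 go along with the barrier here?

In this pair the lower barrier in electronic energy at B3LYP-D3/TZVP in the gas phase goes with the more negative charge on N6 at the transition state.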